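In the reactant `Clc1ccccc1[C@H:8]1[CH:4]=[CH:1][CH:9]=[CH:7]1`, a five-membered carbocycle carries two double bonds, and its one saturated carbon, C8, bears both the hydrogen H8 and an aryl group with a chlorine atom in the position next to the point of attachment. C8 has two ring neighbours, C4 and C7, and each of them is an end of the diene unit. In the product `Clc1ccccc1[C:8]1=[CH:4][CH:1]=[CH:9][CH2:7]1`, the former H8 stands on C7, and C8 has become a double-bond carbon that still carries the aryl group. Read from the drawings, H8-C8 breaks and H8-C7 forms. The ring bonds adjust with this: C8-C4 rises to a double bond and C4-C1 drops to a single bond, while C1-C9 rises to a double bond and C9-C7 drops to a single bond. The saturated position of the ring has thus moved by one atom, from C8 to C7.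

What would one expect from these structures alone? The forecaster pictured a hydrogen shift through a single transition state in which H8 would bridge the two carbons. It reasoned that the aryl group on C8 should stabilise the character developing at that carbon, and that conjugation with the diene in the product should help as well. The forecaster thought both effects would bring the barrier below that of an unsubstituted ring. The chlorine was expected to do little, though a twist of the aryl ring might blunt the conjugative gain. The forecaster argued that a hydrogen shared between two carbons in a symmetric-looking arrangement should lose its old bond and gain its new one together. For the same reason it expected a central transition state, and it expected a smooth path in one stage.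

Two conventions are needed for the computed path: unless something else is named, an energy here is an electronic energy at B3LYP-D3(BJ)/def2-SVP in the gas phase, and a barrier is counted from the minimum at the reactant end of the path, and charges are IAO charges and bond orders are Wiberg bond orders in the IAO basis. The place to look at the start is the position of H8 between its two carbons: 4% into the stretch of the path in which the bonds change, the electronic energy at B3LYP-D3(BJ)/def2-SVP in the gas phase stands at 8.4 kcal/mol above the minimum at the reactant end of the path; H8-C7 is 1.87 Å long (bond order 0.04), H8-C8 is 1.12 Å long (0.82). The top of the path comes next, where the calculation finds a barrier of 23.2 kcal/mol in electronic energy above the minimum at the reactant end of the path at B3LYP-D3(BJ)/def2-SVP in the gas phase; a single-point refinement on the same geometry yields a barrier of 24.3 kcal/mol in electronic energy above the minimum at the reactant end of the path at ωB97M-V/def2-TZVP//B3LYP-D3(BJ)/def2-SVP in the gas phase. On the height, the blind forecast of 26.0 kcal/mol for the barrier in electronic energy above the minimum at the reactant end of the path at B3LYP-D3(BJ)/def2-SVP in the gas phase was 2.8 kcal/mol too high. Beyond the top, the same two distances to H8 are again the thing to inspect: 73% into the stretch of the path in which the bonds change, the electronic energy at B3LYP-D3(BJ)/def2-SVP in the gas phase stands at 15.9 kcal/mol above the minimum at the reactant end of the path; H8-C7 is 1.17 Å long (bond order 0.70), H8-C8 is 1.56 Å long (0.16). As to where the saddle point lies, the blind forecast that the transition state would be central holds: judged by how far the bond changes have come, the transition state is central. The forecast that the path would run in one stage holds: the path has a single stage. The sequence of the two bonds to H8 remains: the forecast that the two bonds would change together along the path is left without a verdict here.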